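The ring in which the bonds change holds five atoms at the saddle point of `[CH:4]#[N+:2][NH-:1].C[C:9]#[C:5]CO>>C[c:9]1[nH:1][n:2][cH:4][c:5]1CO`: C4, N2, N1, C9 and C5. The step drawn here, read from left to right, is a 1,3-dipolar cycloaddition of a nitrile imine to an alkyne.

The nitrile imine `[CH:4]#[N+:2][NH-:1]` is a chain of three heavy atoms. At one end stands C4, a carbon that bears one hydrogen and is joined to N2 by a triple bond. N2, in the middle, bears no hydrogen and carries the formal positive charge. At the other end stands N1, joined to N2 by a single bond; it bears one hydrogen and carries the formal negative charge. Beyond these two hydrogens the molecule has no substituent.

The alkyne `C[C:9]#[C:5]CO` is an open chain of four carbons with a hydroxyl group at one end. Its triple bond joins C9 and C5, and neither of these carbons bears a hydrogen. C9 carries a methyl group; C5 carries a hydroxymethyl group.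

Two bonds form, and each joins an end of the nitrile imine to an end of the alkyne. C4-C5 links the carbon end to the carbon that bears the hydroxymethyl group, and N1-C9 links the nitrogen end to the carbon that bears the methyl group. In the same step C4-N2 drops to a double bond as drawn, and so does C5-C9.

The product `C[c:9]1[nH:1][n:2][cH:4][c:5]1CO` is a neutral five-membered ring of three carbons and two adjacent nitrogens: N1 now bears C9 beside its hydrogen, and C5 bears C4 beside its hydroxymethyl group.

B3LYP-D3(BJ)/def2-SVP for energies, geometries and harmonic frequencies alike, ideal gases at 298.15 K and 1 atm each; in this class two molecules meet at the saddle point, and barriers count from the separated molecules. From electronic to Gibbs free energy a barrier adds three changes: zero-point energy, thermal enthalpy, and entropy times minus the temperature. The barrier goes from 7.0 kcal/mol in electronic energy to 20.5 kcal/mol in free energy: by +13.5 kcal/mol. By itself the entropy term is +12.9 kcal/mol: two molecules that moved freely are one unit at the saddle point, and that motion is now vibration. 108 reactions counted for the class: a median correction of +12.3 kcal/mol, four in five between +11.3 kcal/mol and +13.9 kcal/mol; here it lies inside that range. What to try on a further reaction of the class: add 12.3 kcal/mol, allow a margin of 1.6 kcal/mol; at least four cases in five stayed inside that. Here: 7.0 kcal/mol plus 12.3 kcal/mol makes 19.3 kcal/mol, against 20.5 kcal/mol computed: 1.2 kcal/mol apart, inside the margin.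

How often such an estimate holds was counted on some computed cases of the class; for further cases it may hold less often.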